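`O=C1CCC[CH2:6][C@H:7]1[O:2][CH:8]=[O:4]>>[OH:4][CH:8]=[O:2].O=C1CCC[CH:6]=[CH:7]1`

`C[CH2:6][CH2:7][O:2][CH:8]=[O:4]>>C[CH:6]=[CH2:7].[O:2]=[CH:8][OH:4]`

As drawn, from left to right, either reaction is an ester pyrolysis (syn elimination of an acid from a carboxylic or carbonic ester).

Only the group on O2 changes between the two structures: the 2-oxocyclohexyl member carries a six-membered ring with a ketone in it, and the propyl member carries a three-carbon chain. The molecules are 2-oxocyclohexyl formate and propyl formate, and the formate part, O2, C8 and O4, is the same in both. In both reactions the carbonyl oxygen O4 takes H6 from C6: H6-O4 forms, H6-C6 breaks, and C7-O2 breaks in the same step. C6-C7 rises to a double bond, O2-C8 rises to a double bond, and C8-O4 drops to a single bond. The reacting atoms H6, O4, C8, O2, C7 and C6 form a ring of six atoms at the transition state. The changed group contains C6 and C7 themselves. In the 2-oxocyclohexyl member the ketone carbon is bonded directly to C7, next to a reacting atom, and three methylene carbons link it to C6. In the propyl member C7 carries two hydrogens and C6 carries a methyl group. Both reactions give formic acid; the second product is cyclohexenone from the 2-oxocyclohexyl member and propene from the propyl member.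

The barriers are given in electronic energy, in the gas phase; the two barriers have the same kind of zero: the reactant at its lowest located minimum; a gap is called only where it is larger than 1.0 kcal/mol; each structure is the one optimised at B3LYP-D3(BJ)/def2-SVP, whatever the level of its energy.

For the 2-oxocyclohexyl member the barrier at B3LYP-D3(BJ)/def2-SVP is 48.7 kcal/mol, for the propyl member it is 49.8 kcal/mol; the gap is 1.1 kcal/mol, and the lower barrier is the 2-oxocyclohexyl member's.

At B3LYP-D3(BJ)/def2-TZVP, the 2-oxocyclohexyl member has a barrier of 48.0 kcal/mol and the propyl member one of 48.8 kcal/mol; the gap, 0.8 kcal/mol, is too close to call.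

Between B3LYP-D3(BJ)/def2-SVP and B3LYP-D3(BJ)/def2-TZVP the two barriers move by -0.7 kcal/mol (the 2-oxocyclohexyl member) and -1.0 kcal/mol (the propyl member); the propyl member's barrier less the 2-oxocyclohexyl member's makes a gap of +1.1 kcal/mol before the change and of +0.8 kcal/mol after, a move of 0.3 kcal/mol.

Over 157 counted pairs, made of 169 reactions of this class, the median size of a barrier's move is 1.2 kcal/mol, that of a gap's move 0.5 kcal/mol; 1.2 kcal/mol or less is the move of eight gaps in ten; 105 of the pairs have a gap that is called at B3LYP-D3(BJ)/def2-SVP: at B3LYP-D3(BJ)/def2-TZVP the order is kept in 94 of these, turned round in none and too close to call in 11; this pair is among those counted.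

As for a further pair of this class, the gap at B3LYP-D3(BJ)/def2-SVP stands for the gap at B3LYP-D3(BJ)/def2-TZVP, give or take 1.2 kcal/mol in eight cases of ten; against a gap's 0.5 kcal/mol, a barrier's own median move is 1.2 kcal/mol: twice as much or more; these numbers leave aside how near either level comes to the truth.

The gap of this pair moves by 0.3 kcal/mol, which lies within the 1.2 kcal/mol that covers eight cases of ten; the 2-oxocyclohexyl member has the lower barrier at B3LYP-D3(BJ)/def2-SVP; at B3LYP-D3(BJ)/def2-TZVP the two are too close to call.

How often such an estimate holds was counted on some computed cases of the class; for further cases it may hold less often.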